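What sits at the reacting atoms as drawn? The step is `c1cncc(C[S:7][O:6][CH2:8][C:5]#[CH:2])c1>>c1cncc(C[S@:7]([CH:2]=[C:5]=[CH2:8])=[O:6])c1`.

The step drawn here, read from left to right, is a [2,3]-sigmatropic rearrangement of a propargylic sulfenate to an allenyl sulfoxide.

The left-hand structure is an open chain attached to a pyridine ring. A methylene group links S7 to the ring carbon next but one to the ring nitrogen. S7 is a divalent sulfur, and its other neighbour is O6. O6 bears C8, a methylene carbon, and C8 bears C5, one end of a carbon-carbon triple bond. The other end of that triple bond, C2, is terminal and carries one hydrogen. The reacting atoms are S7, O6, C8, C5 and C2, an unbranched chain with S7 and C2 at its two ends. The pyridine ring and its methylene link are attached to that chain at S7 alone.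

Which bond is new, and which is lost? C2-S7 forms and joins the two ends of the chain. C8-O6 breaks, and O6 keeps S7 as its one neighbour.

What becomes of the bonds in between? Three bonds persist and change their order. O6-S7 rises to a double bond. C5-C8 rises to a double bond. C2-C5 drops from a triple to a double bond.

What is new in the product? S7 now bears a doubly bonded oxygen and an allenyl chain of three carbons joined by two double bonds, with C8 as its terminal methylene. S7 is drawn with one defined configuration.

What do the reacting atoms form at the saddle point? There, C2, C5, C8, O6 and S7 form a ring of five atoms.

In this class one molecule passes through the saddle point; level, geometries and harmonic frequencies: B3LYP-D3(BJ)/def2-SVP, gas phase; both barriers count from the reactant at its lowest located minimum.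

Vibrations keep half a quantum each even at absolute zero: the zero-point energy; its change on the way to the saddle point goes into the barrier.

The barrier goes from 21.5 kcal/mol in electronic energy to 19.9 kcal/mol with zero-point energy: by -1.6 kcal/mol.

In the 66 reactions counted for this class the median correction is -1.5 kcal/mol, four in five from -1.8 kcal/mol to -1.3 kcal/mol.

Among these reactions a correction of -1.5 kcal/mol brought the electronic barrier to the one with zero-point energy, within a margin of 0.3 kcal/mol, in at least four cases in five.

21.5 kcal/mol less 1.5 kcal/mol leaves 20.0 kcal/mol; computed: 19.9 kcal/mol; the gap, 0.1 kcal/mol, lies inside the margin.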